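Question: given `CC(=O)N(C)[C@@H]1C[C@H:1]2[CH:9]=[CH:8][C@@H:7]1[N:6]=[N:2]2>>CC(=O)N(C)[C@@H]1C[CH:1]=[CH:9][CH:8]=[CH:7]1.[N:2]#[N:6]`, which bonds change, along what path, and how high is the barrier?

Answer: the reactant is a six-membered carbon ring spanned by a bridge of two nitrogen atoms. C1 carries N2 and C7 carries N6, and N2 and N6 are joined by a double bond. C1 and C7 are also linked through C9 and C8, which share the only carbon-carbon double bond of the bicycle. C7 stands next to the ring carbon that bears the acetyl-methyl-amino group, whereas C1 stands next to a bare methylene. As drawn, C1-N2 and N6-C7 break, and N2 and N6 leave as dinitrogen. C1-C9 and C7-C8 rise to double bonds, N2-N6 rises to a triple bond, C8-C9 drops to a single bond, and what remains is a cyclohexadiene ring with the amide group on its saturated part. As drawn, from left to right, this step is a retro-Diels-Alder loss of dinitrogen from the bicyclic adduct of an azine and an alkene.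

The forecaster reasoned that six electrons would move in a cycle and that the path would run in one stage through a single transition state. The forecaster judged that free dinitrogen and the conjugated diene would make the step strongly exothermic and the transition state early. The forecaster reasoned that the two breaking bonds would get little help from the rest of the molecule (a mistake, since both are allylic and the C8-C9 double bond helps them break), and hence that the barrier would be that of an unassisted bond-breaking step. The forecaster also reasoned that the acetyl-methyl-amino group would lend help at C7 (probably a mistake, since a saturated carbon separates the group from C7), and that N6-C7 would change before C1-N2.

Here the level is B3LYP-D3(BJ)/def2-SVP in the gas phase, energies are told in electronic energy and a barrier is measured from the minimum at the reactant end of the path, save where something else is named. Bond orders are Wiberg bond orders in the IAO basis. The bonds to watch are C1-N2 and N6-C7: the point at 2% of the stretch of the path in which the bonds change has an electronic energy at B3LYP-D3(BJ)/def2-SVP in the gas phase of 1.5 kcal/mol above the minimum at the reactant end of the path, with 1.59 Å for C1-N2 (bond order 0.87), 1.59 Å for N6-C7 (0.87).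

Where does the transition state lie? The transition state is reached at 27% of the stretch of the path in which the bonds change. The climb to it amounts to a barrier that comes to 11.5 kcal/mol above the minimum at the reactant end of the path, in electronic energy at ωB97M-V/def2-TZVP//B3LYP-D3(BJ)/def2-SVP in the gas phase. The path itself has a barrier that comes to 7.8 kcal/mol above the minimum at the reactant end of the path, in electronic energy at B3LYP-D3(BJ)/def2-SVP in the gas phase. The blind forecast of 37.0 kcal/mol for the barrier in electronic energy above the minimum at the reactant end of the path at B3LYP-D3(BJ)/def2-SVP in the gas phase was 29.2 kcal/mol too high. As for the position of the saddle point, the blind forecast that the transition state would be early holds: judged by how far the bond changes have come at the transition state, 38% on average (under 40% early, over 60% late), the transition state is early; the per cent of the stretch says where it lies on the way, which is another measure.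

Do C1-N2 and N6-C7 change one after the other? The blind forecast that N6-C7 would change before C1-N2 along the path does not hold: along the path N6-C7 and C1-N2 change together. N6-C7 and C1-N2 are about equally far along at the transition state. C1-N2 reaches half of its change at 35% of the stretch of the path in which the bonds change, and N6-C7 reaches half of its change at 35% of that stretch. The blind forecast that the path would run in one stage holds: along the path the bonds change in one stage.

Turn again to C1-N2 and N6-C7. The point at 73% of the stretch of the path in which the bonds change has an electronic energy at B3LYP-D3(BJ)/def2-SVP in the gas phase of 13.1 kcal/mol below the minimum at the reactant end of the path, with 2.30 Å for C1-N2 (bond order 0.12), 2.30 Å for N6-C7 (0.12). The point at 73% of that stretch is not the path's end: its energy stands 24.8 kcal/mol above the minimum at the product end of the path. The step has a reaction energy that comes to -37.9 kcal/mol between the minima at the two ends of the path, in electronic energy at B3LYP-D3(BJ)/def2-SVP in the gas phase.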